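We begin at the reactant end of the path, with two intact molecules on the board and every bond as drawn. The reaction is `[BH3-:7][NH3+:4].C[C@@H](c1cccc(C#N)c1)[CH:2]=[O:1]>>[BH2:7][NH2:4].C[C@@H](c1cccc(C#N)c1)[CH2:2][OH:1]`. On the left, `[BH3-:7][NH3+:4]` has boron B7 joined to nitrogen N4, with three hydrogens on each of these atoms; as drawn, boron bears a formal negative charge and nitrogen a formal positive one. Its partner is `C[C@H]([CH:2]=[O:1])c1cccc(C#N)c1`, an aldehyde. Its carbon C2 has a double bond to oxygen O1 and is joined to a stereocentre that carries a methyl group, a hydrogen and a benzene ring, with the cyano group in the meta position of that ring. The stereocentre, the ring and the cyano group are drawn alike on both sides of the arrow.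

The step drawn here, read from left to right, is a transfer of two hydrogens from an amine borane to a carbonyl group.

Let us read the labels with care. H7 is bonded to B7, and H4 is bonded to N4. Two bonds must break, B7-H7 and H4-N4, and two must form, H7-C2 and H4-O1. On the right of the arrow, C2-O1 drops to a single bond, and the formal charges on boron and nitrogen are gone.

We need two conventions for the walk along the path. Barriers are counted from the complex of the two partners; unless something else is named they are given in electronic energy, in the gas phase, at B3LYP-D3(BJ)/def2-SVP. The bond orders are of Wiberg's kind, in the IAO basis.

We look now at H7, with its bonds to B7 and C2, and at H4, with its bonds to N4 and O1. On the computed path, 24% into the stretch of the path in which the bonds change, the electronic energy at B3LYP-D3(BJ)/def2-SVP in the gas phase stands at 4.5 kcal/mol above the complex of the two partners; H4-O1 is 1.61 Å long (bond order 0.13), H7-C2 is 1.71 Å long (0.17), H4-N4 is 1.05 Å long (0.77), B7-H7 is 1.25 Å long (0.77).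

Where on this stretch does the transition state lie? The transition state comes at 44% of the stretch of the path in which the bonds change. And how high does it stand? In the calculation the climb to it comes out as a 7.2 kcal/mol barrier in electronic energy above the complex of the two partners at B3LYP-D3(BJ)/def2-SVP in the gas phase. Beside that stands an 11.2 kcal/mol barrier in electronic energy above the complex of the two partners at ωB97M-V/def2-TZVP//B3LYP-D3(BJ)/def2-SVP in the gas phase.

How far have the bond changes come at that saddle point? Judged by how far the bond changes have come at the transition state, 38% on average (under 40% early, over 60% late), the transition state is early; the per cent of the stretch says where it lies on the way, which is another measure.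

Do H4-O1 and H4-N4 change together or one after the other? Along the path H4-O1 and H4-N4 change together.

And where along the stretch are B7-H7 and H7-C2 half changed? B7-H7 is half changed at 45% of the stretch of the path in which the bonds change, and H7-C2 is half changed at 46% of that stretch.

The path runs in one stage.

We turn to C2 and O1, the atoms that receive H7 and H4. Next on the computed path, 96% into the stretch of the path in which the bonds change, the electronic energy at B3LYP-D3(BJ)/def2-SVP in the gas phase stands at 13.8 kcal/mol below the complex of the two partners; H4-O1 is 0.98 Å long (bond order 0.78), H7-C2 is 1.11 Å long (0.88), H4-N4 is 1.84 Å long (0.09), B7-H7 is 1.95 Å long (0.06). The point at 96% of that stretch is not the path's end: its energy stands 5.5 kcal/mol above the minimum at the product end of the path. The calculation gives a reaction energy of -19.3 kcal/mol in electronic energy between the minima at the two ends of the path at B3LYP-D3(BJ)/def2-SVP in the gas phase.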